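`O=[C:1]=[C:9](Cl)Cl.CC(C)([Si](C)(C)C)[C:4]#[CH:5]>>CC(C)([Si](C)(C)C)[C:4]1=[CH:5][C:1](=O)[C:9]1(Cl)Cl`

`O=[C:1]=[C:9](Cl)Cl.CC(C)(C(=O)C(F)(F)F)[C:4]#[CH:5]>>CC(C)(C(=O)C(F)(F)F)[C:4]1=[CH:5][C:1](=O)[C:9]1(Cl)Cl`

The pair shown is made of two reactions of a single class: each time, from left to right as drawn, a [2+2] cycloaddition of a ketene with an alkyne to a cyclobutenone.

In the trimethylsilyl member and the trifluoroacetyl member alike, the left-hand side holds the same ketene, with oxygen on C1 and two chlorine atoms on C9, beside a separate terminal alkyne, with hydrogen on C5 and a carbon bearing two methyl groups on C4. The right-hand side of each reaction is one molecule, a cyclobutenone with a four-membered carbon ring. Two bonds stand on the right-hand side that the left-hand side lacks: C4-C9 forms and C1-C5 forms. C1-C9, drawn double in the ketene, drops to a single bond. C4-C5, drawn triple in the alkyne, is drawn double in the ring. No pair of atoms bonded on the left-hand side is left unbonded on the right-hand side.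

The one changed group stands on the carbon with the two methyl groups. In the trimethylsilyl member, that carbon is bonded to the silicon of a trimethylsilyl group; in the trifluoroacetyl member, it is bonded to the carbonyl carbon of a trifluoroacetyl group. On neither side does this group stand on an atom whose bonds change. The carbon with the two methyl groups separates it from C4, which is an alkyne carbon on the left-hand side and a ring carbon on the right-hand side.

The level B3LYP-D3(BJ)/def2-SVP and electronic energy are common to the four reaction energies; two reaction energies within 1.0 kcal/mol of each other are too close to call; otherwise the more negative one is named as the lower; both reaction energies are defined alike: the difference between the separate, relaxed molecules of the two sides, with the left-hand side subtracted; reactants and products keep their gas-phase structures, and the solvent model is applied to these in a single-point calculation.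

The trimethylsilyl member has a reaction energy of -62.6 kcal/mol in the gas phase, the trifluoroacetyl member one of -60.9 kcal/mol: the trimethylsilyl member is lower in reaction energy by 1.7 kcal/mol.

Taken in a conductor-like polarizable continuum model of acetonitrile, the reaction energy is -64.2 kcal/mol in the trimethylsilyl member's case and -62.1 kcal/mol in the trifluoroacetyl member's; the two differ by 2.1 kcal/mol, with the trimethylsilyl member the lower.

The difference, the trifluoroacetyl member's reaction energy less the trimethylsilyl member's, is what a formal exchange would cost or give: the trifluoroacetyl member's reaction forwards together with the trimethylsilyl member's backwards.

On going from the gas phase to the conductor-like model of acetonitrile the reaction energy of the trimethylsilyl member shifts by -1.6 kcal/mol, the one of the trifluoroacetyl member by -1.2 kcal/mol; the difference reads +1.7 kcal/mol in the gas phase and +2.1 kcal/mol in the conductor-like model of acetonitrile and so changes by 0.4 kcal/mol.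

In this class, where 83 pairs of 74 reactions are counted, a reaction energy shifts by 0.8 kcal/mol in the median, a difference by 0.8 kcal/mol (sizes only); eight in ten differences change by 1.8 kcal/mol at most; a lower member is named in the gas phase in 77 pairs; in the conductor-like model of acetonitrile that member stays lower in 72, gives way in none, and the call is too close in 5; the pairs counted for the class include this pair.

Looking ahead to the next pair of this class, estimate the difference in the conductor-like model of acetonitrile by the one in the gas phase; eight times out of ten the two lie within 1.8 kcal/mol; of the 77 ranked pairs the ranking survives in 72; single reaction energies are shifted no more than differences in this class: 0.8 kcal/mol against 0.8 kcal/mol in the median; the 1.8 kcal/mol reflects how the differences scatter, not how accurate the continuum model is.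

The rule, applied to this pair, misses by 0.4 kcal/mol, within the 1.8 kcal/mol allowed; in the gas phase as in the conductor-like model of acetonitrile, the lower reaction energy belongs to the trimethylsilyl member.

How often such an estimate holds was counted on some computed cases of the class; for further cases it may hold less often.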